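Note to self, structures before anything else: `CO[c:1]1o[cH:6][cH:4][cH:2]1.C/[N:5]=[CH:9]/C1CC1>>CO[C@@:1]12O[C@@H:6]([CH:4]=[CH:2]1)[C@H:9](C1CC1)[N:5]2C`. The diene is a ring of five atoms with one oxygen in it. C1 carries the methoxy group and sits next to the ring oxygen; C6 sits on the other side of that oxygen and carries a hydrogen. C2 and C4 complete the ring, each with a hydrogen. In the partner, C9 carries the cyclopropyl group and a hydrogen, N5 carries the methyl group, and the two are joined by a double bond. Two bonds form, C6-C9 and C1-N5. In the product the oxygen bridges C1 and C6, and C1 has four neighbours: the methoxy oxygen, the bridging oxygen, C2 and N5. As drawn, C4-C2 rises to a double bond, and C6-C4, C2-C1 and C9-N5 each drop to a single bond.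

The step drawn here, read from left to right, is a hetero-Diels-Alder reaction of a diene with a heterodienophile.

The geometries come from B3LYP-D3(BJ)/def2-SVP in gas phase: the saddle point and the minima on both sides were optimised there, and each other level here is a single point on those structures. The saddle point is exo, with cyclopropyl as the reference group, and at it the reacting atoms form a ring of six atoms.

Open points: how high is the barrier at the geometry's own level, what is the reaction energy, what do other levels give for both on these structures, and how large is each shift?

Unless something else is named, barriers are counted from the separated molecules and given in electronic energy, in the gas phase, at B3LYP-D3(BJ)/def2-SVP. The calculation gives a 19.4 kcal/mol barrier at B3LYP-D3(BJ)/def2-SVP in the gas phase, in electronic energy, above the separated molecules for this step. The step also comes with a reaction energy of -5.3 kcal/mol at B3LYP-D3(BJ)/def2-SVP in the gas phase, in electronic energy, between the separate, relaxed molecules of the two sides.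

Next, a change of basis set: B3LYP-D3(BJ)/6-31G(d) keeps the functional of the geometry's level. This single point brings a 19.2 kcal/mol barrier at B3LYP-D3(BJ)/6-31G(d)//B3LYP-D3(BJ)/def2-SVP in the gas phase, in electronic energy, above the separated molecules. The same single point has a reaction energy of -5.4 kcal/mol at B3LYP-D3(BJ)/6-31G(d)//B3LYP-D3(BJ)/def2-SVP in the gas phase, in electronic energy, between the separate, relaxed molecules of the two sides. From B3LYP-D3(BJ)/def2-SVP to B3LYP-D3(BJ)/6-31G(d)//B3LYP-D3(BJ)/def2-SVP the barrier, counted from the separated molecules, moves by 0.2 kcal/mol: the two values count as about the same; both barriers are in electronic energy in the gas phase.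

Then another functional and another basis set together: PBE0-D3(BJ)/def2-TZVP, again on the same structures. Computed this way, the step has a 20.2 kcal/mol barrier at PBE0-D3(BJ)/def2-TZVP//B3LYP-D3(BJ)/def2-SVP in the gas phase, in electronic energy, above the separated molecules. Its two sides are separated by a reaction energy of -8.4 kcal/mol at PBE0-D3(BJ)/def2-TZVP//B3LYP-D3(BJ)/def2-SVP in the gas phase, in electronic energy, between the separate, relaxed molecules of the two sides. From B3LYP-D3(BJ)/def2-SVP to PBE0-D3(BJ)/def2-TZVP//B3LYP-D3(BJ)/def2-SVP the barrier, counted from the separated molecules, moves by 0.8 kcal/mol: the two values count as about the same; both barriers are in electronic energy in the gas phase.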